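The forecaster saw the structures and the bonds that change, and it saw no number from any calculation. The step runs `O=[N+]([O-])c1cccc(-c2ccc[c:1]([N+:6]#[C-:8])c2)c1>>O=[N+]([O-])c1cccc(-c2ccc[c:1]([C:8]#[N:6])c2)c1`. As drawn, from left to right, this step is a rearrangement of an isocyanide to a nitrile.

What do the drawn structures say? Both ends share the same biaryl frame, with a nitro group on the far ring. C1 is a carbon of the other ring. In the reactant it is bonded to N6, and N6 is triply bonded to the terminal C8, with a formal positive charge on N6 and a formal negative charge on C8. In the product C1 is bonded to C8, and C8 is triply bonded to N6, with neither atom charged. So C1-N6 breaks and C1-C8 forms, while N6 and C8 stay joined.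

What would one forecast from that alone? The forecaster reasoned that the nitrile would be much the stabler end of the step. It argued that a barrier would remain because the linear isocyanide unit would have to bend. The forecaster expected the nitro group to raise that barrier slightly across the biaryl link. The forecaster pictured C1 bridging N6 and C8 at the transition state. It expected C1-C8 to be long and C1-N6 to be stretched, and it guessed a figure for each. The forecaster judged both bonds to be partly made at that point, and it concluded that the transition state would be central.

How far apart do the atoms of the breaking bond stand? The optimised structures have a C1-N6 distance of 1.38 Å at the reactant end of the path and a C1-N6 distance of 1.78 Å at the transition state. The forecast of 1.80 Å for C1-N6 is 0.02 Å longer than the calculated value and counts as a hit.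

And the forming bond? Here the optimised structures have a C1-C8 distance of 1.44 Å at the product end of the path and a C1-C8 distance of 1.64 Å at the transition state. On this distance, the forecast of 1.90 Å for C1-C8 is 0.26 Å longer than the calculated value.

How high is the climb to that transition state? Energies are given in electronic energy with zero-point energy at ωB97M-V/def2-TZVP//B3LYP-D3(BJ)/def2-SVP in the gas phase, unless something else is named, and a barrier is counted from the minimum at the reactant end of the path. The step as a whole has a reaction energy in electronic energy with zero-point energy between the minima at the two ends of the path at ωB97M-V/def2-TZVP//B3LYP-D3(BJ)/def2-SVP in the gas phase that comes to -19.2 kcal/mol. How far does a continuum medium move the barrier? Going from the gas phase to the SMD (solvation model based on density) continuum model of acetonitrile at B3LYP-D3(BJ)/def2-SVP, in electronic energy, moves the barrier, counted from the reactant at its lowest located minimum, by 0.5 kcal/mol, which counts as about the same. Going from the gas phase to the SMD (solvation model based on density) continuum model of toluene at B3LYP-D3(BJ)/def2-SVP, in electronic energy, moves the barrier, counted from the reactant at its lowest located minimum, by 0.3 kcal/mol, which counts as about the same. What barrier does each level of theory give? The barrier in electronic energy with zero-point energy above the minimum at the reactant end of the path in the gas phase, always with the saddle point and the minima on both sides as optimised at B3LYP-D3(BJ)/def2-SVP, comes to 40.5 kcal/mol at B3LYP-D3(BJ)/def2-SVP, 37.1 kcal/mol at B3LYP/6-31G(d), 36.4 kcal/mol at M06-2X/def2-TZVP, 36.7 kcal/mol at ωB97X-D/6-311+G(d,p) and 35.5 kcal/mol at ωB97M-V/def2-TZVP. The blind forecast of 38.0 kcal/mol for the barrier in electronic energy with zero-point energy above the minimum at the reactant end of the path at ωB97M-V/def2-TZVP//B3LYP-D3(BJ)/def2-SVP in the gas phase lies 2.5 kcal/mol over the calculated value.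

What charge do the three reacting atoms carry on the way up? By bond order is meant the Wiberg bond order in the IAO basis, by charge the IAO charge, at B3LYP-D3(BJ)/def2-SVP. The calculation has C1 with a charge of 0.09 e at the reactant end of the path and C1 with a charge of 0.10 e at the transition state. For the nitrogen it has N6 with a charge of -0.10 e at the reactant end of the path and N6 with a charge of -0.17 e at the transition state. Next stand C8 with a charge of -0.07 e at the reactant end of the path and C8 with a charge of -0.06 e at the transition state.

Where on the path does the transition state lie? The optimised structure carries a bond order of 0.68 for C1-C8 and a bond order of 0.45 for C1-N6. C1-C8 has made 62% of its change in bond order. C1-N6 has made 59% of its change in bond order. The two forming and breaking bonds have made 60% of their change in bond order on average. The blind forecast that the transition state would be central does not hold: the saddle point is late.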